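Which bonds change in `O=[C:5]=[CH:6]Cl.O=[C:2]=[CH:8]Cl>>O=[C:5]1[C@@H:6](Cl)[C:2](=O)[C@@H:8]1Cl`, and what barrier does the calculation give for this step? As drawn, from left to right, this step is a [2+2] cycloaddition of two ketenes to a cyclobutane-1,3-dione. Two bonds have to be made, C6-C2 and C5-C8, and no bond has to be broken as drawn; C6-C5 drops to a single bond, and C8-C2 drops to a single bond. The two reactants are the same molecule, chloroketene, in two labelled copies. In one, C5 is the central ketene carbon, double-bonded to oxygen and to C6, which bears one chlorine and one hydrogen; in the other, C2 and C8 hold those same places. Each new bond joins a central carbon to the chlorine-bearing carbon of the other molecule. New in the product is a four-membered carbon ring with C5 and C2 as its two carbonyl carbons, and C6 and C8 each bearing one chlorine and one hydrogen. Electronic energies in the gas phase, barriers from the separated molecules; both levels on geometries from B3LYP-D3(BJ)/def2-SVP. At M06-2X/def2-TZVP this step's barrier is 15.7 kcal/mol, at ωB97M-V/def2-TZVP 15.5 kcal/mol: a move by -0.2 kcal/mol. In its class, 50 steps computed alike, the same change comes to -0.5 kcal/mol in the median and to between -1.4 kcal/mol and +0.1 kcal/mol in eight of ten: this step lies inside that span. The class's median move is small, -0.5 kcal/mol, so it is the allowance that counts; the barrier at ωB97M-V/def2-TZVP of a next step computed alike is estimated by its barrier at M06-2X/def2-TZVP with the class's median added, give or take 0.9 kcal/mol: in the class itself that held for eight of ten or more of the steps. This step itself: 15.7 kcal/mol at M06-2X/def2-TZVP against 15.5 kcal/mol at ωB97M-V/def2-TZVP, 0.2 kcal/mol apart; with the median added 15.2 kcal/mol, 0.3 kcal/mol apart: within the allowance; for this one step adding the median widens the miss. This step is one of the 50 steps counted.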